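Look at what sits on the reacting atoms before you think about anything else. On one side you have the nitrone `C[C:2]1=[N+:6]([O-:4])CCC1`, a five-membered ring that holds N6 and C2 side by side. C2 carries a methyl group, is bonded to a ring methylene, and is joined to N6 by a double bond. N6 has the formal positive charge, and O4, bonded to N6, has the formal negative charge. On the other side stands the alkyne `CC[C:3]#[C:5]C`. Its triple bond joins C3, which bears an ethyl group, to C5, which bears a methyl group. What does that give you? The nitrone offers two ends, C2 and O4, and the alkyne offers two carbons, C3 and C5, each with a different group on it.

There are two ways to pair them. On path 1, C2-C5 forms and O4-C3 forms, giving `CC[C:3]1=[C:5](C)[C@@:2]2(C)CCC[N:6]2[O:4]1`. On path 2, C2-C3 forms and O4-C5 forms, giving `CC[C:3]1=[C:5](C)[O:4][N:6]2CCC[C@@:2]21C`. Check your reading of the drawings: the new ring in either product holds C2, N6, O4, C3 and C5. In each product C2-N6 drops to a single bond, and the triple bond of the alkyne is left as a double bond. Look at C2 in either product: it now has four neighbours, none of them hydrogen. On path 1 the carbon bonded to C2 carries the methyl group, and the carbon bonded to O4 carries the ethyl group; on path 2 it is the other way round.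

Which pairing would you bet on from the drawings alone? The forecaster reasoned that the alkyne would have no strong electronic bias. It thought that the choice would come down to the size of the groups. The forecaster judged that an ethyl group beside C2 would cost more than a methyl group there. It reasoned that the oxygen end would tolerate the ethyl group easily. The forecaster expected that path 1 would have the lower barrier.

Energies are given in electronic energy at ωB97M-V/def2-TZVP//B3LYP-D3(BJ)/def2-SVP in the gas phase and a barrier is counted from the separated molecules, unless something else is named. The blind forecast that path 1 would have the lower barrier does not hold: the barrier in electronic energy above the separated molecules at ωB97M-V/def2-TZVP//B3LYP-D3(BJ)/def2-SVP in the gas phase on path 1, 16.3 kcal/mol, and that on path 2, 15.9 kcal/mol, are about the same.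

Now follow each path to its saddle point. At each one the reacting atoms form a ring of five atoms. The calculation finds lengths of 2.21 Å for C2-C5 and 2.08 Å for O4-C3 at the transition state of path 1. Set beside these, the other orientation has lengths of 2.20 Å for C2-C3 and 2.10 Å for O4-C5 at the transition state of path 2. Read each pair against the bonds it belongs to, with C5 and C3 trading places from one path to the other.

How do the two saddle points stand against each other in energy? The barrier in electronic energy above the separated molecules at ωB97M-V/def2-TZVP//B3LYP-D3(BJ)/def2-SVP in the gas phase of path 2 and that of path 1 lie 0.4 kcal/mol apart, which counts as about the same. Path 2 and path 1 lie too close to name a winner.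

How far have the bonds got by then? For that question, the bond orders are of Wiberg's kind, in the IAO basis, at B3LYP-D3(BJ)/def2-SVP. The transition state is early in both paths. And how do the two forming bonds share the work on each path? The two paths are about the same in the mean share of their change in bond order that the two forming bonds have made and the synchronicity, all at the transition state.

What about the other end of each path, the two products? The reaction energy in electronic energy between the separate, relaxed molecules of the two sides at ωB97M-V/def2-TZVP//B3LYP-D3(BJ)/def2-SVP in the gas phase on path 1, -46.5 kcal/mol, and that on path 2, -46.1 kcal/mol, are about the same.

One last comparison sets the two barriers side by side once more. The barrier in electronic energy above the separated molecules at B3LYP-D3(BJ)/def2-SVP in the gas phase on path 1, 11.8 kcal/mol, and that on path 2, 11.5 kcal/mol, are about the same.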